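In `[H]/N=[C:5](\[N:2]=[C:7](C)C)[O:4]C>>C[O:4][C:7](C)(C)[N:2]=[C:5]=N`, the reactant carries a methoxy group on C5, bound through O4, and two methyl groups on C7. The steps of its class are taken from two public data sets and computed anew: those in which the same pattern of bonds between the same elements forms, breaks and changes in order.

The reactant is one neutral open-chain molecule with no formal charge on any atom, and the product is an isomer of it: every atom of the one reappears in the other. The backbone of the reactant runs from a terminal nitrogen through C5 and N2 to C7. That terminal nitrogen bears one hydrogen and is joined to C5 by a double bond, which stands on both sides of the reaction. N2 bears no hydrogen; it is joined to C5 by a single bond and to C7 by a double bond. C5 has three neighbours: the terminal nitrogen, N2 and O4. C7 also has three, N2 and the carbons of its two methyl groups, and it bears no hydrogen. O4 has two neighbours, C5 and the carbon of its methyl group.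

The new bond is C7-O4, and C5-O4 breaks, so the methoxy group passes from C5 to C7 across N2, its methyl group staying on O4. C7-N2 drops to a single bond, and C5-N2 rises to a double bond. At the saddle point C5, N2, C7 and O4 form a ring of four atoms. What is new in the product is a fourth neighbour on C7, namely O4, and a C5 with two neighbours, N2 and the terminal nitrogen, each held by a double bond.

Electronic energies in the gas phase, barriers from the minimum at the reactant end of the path; both levels on geometries from B3LYP-D3(BJ)/def2-SVP. This step's barrier is 51.4 kcal/mol at M06-2X/def2-TZVP and 49.4 kcal/mol at ωB97M-V/def2-TZVP: it moves by -2.0 kcal/mol. Of its class 72 steps are computed alike: for them that move has a median of -3.7 kcal/mol, and eight of ten lie between -4.5 kcal/mol and -2.5 kcal/mol: this step lies over the upper end of that span. What to allow for on a next step of this class computed alike: 1.2 kcal/mol around the barrier at M06-2X/def2-TZVP with the class's median added, as in eight of ten or more of these steps. For this step the sum is 47.7 kcal/mol and the barrier at ωB97M-V/def2-TZVP 49.4 kcal/mol: 1.7 kcal/mol apart, outside the allowance; taken as it is, the barrier at M06-2X/def2-TZVP misses that at ωB97M-V/def2-TZVP by 2.0 kcal/mol; this step is itself among the 72 steps counted.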